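How does a methyl group get from the nitrogen of an amide to its carbonyl oxygen in one step, and what does that cost?

The reaction is `OC[C:5](=[O:8])[NH:4][CH3:3]>>[H]/[N:4]=[C:5](\CO)[O:8][CH3:3]`. Reading the reactant `OC[C:5](=[O:8])[NH:4][CH3:3]`: the methyl carbon C3 sits on N4, N4 also carries a hydrogen and is bonded to the carbonyl carbon C5, and C5 is double-bonded to O8 and carries a hydroxymethyl group. In the product `[H]/[N:4]=[C:5](\CO)[O:8][CH3:3]` the methyl is on O8, and N4 keeps its hydrogen. So C3-N4 breaks and C3-O8 forms. As drawn, N4-C5 rises to a double bond and C5-O8 drops to a single bond. The hydroxymethyl group is unchanged on both sides. The four reacting atoms C3, N4, C5 and O8 close a ring of four at the transition state, with the methyl carbon held between nitrogen and oxygen.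

Questions for the saddle point: how long are the two bonds to C3 there, and how much bonding does the methyl carbon keep to either neighbour?

For reference, the calculation gives C3-N4 at 1.45 Å in the reactant as the data set optimised it, and C3-O8 at 1.44 Å in the product as the data set optimised it. The saddle point shows C3-O8 at 2.13 Å and C3-N4 at 2.19 Å at the transition state.

A note on definitions for what comes next: the bond orders are of Wiberg's kind, in the IAO basis and the charges are IAO charges, at B3LYP-D3(BJ)/def2-SVP on the data set's geometries. The methyl carbon has a bond order of 0.40 for C3-O8 at the transition state and a bond order of 0.43 for C3-N4. On how far each has come: C3-O8 has made 42% of its change in bond order, and C3-N4 has made 57% of its change in bond order. For the pair, the two forming and breaking bonds have made 50% of their change in bond order on average. What about the amide backbone? The calculation gives a bond order of 1.57 for N4-C5 and a bond order of 1.38 for C5-O8. Which side does the picture look like? By the calculation, the saddle point is central.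

Does charge pile up on the atom that gives up the methyl? The calculation gives N4 with a charge of -0.32 e in the reactant as the data set optimised it, against N4 with a charge of -0.48 e at the transition state. For the methyl carbon it gives C3 with a charge of -0.28 e in the reactant as the data set optimised it, against C3 with a charge of -0.21 e at the transition state.

Now the energies. Convention: barriers are counted from the reactant as the data set optimised it; unless something else is named they are given in electronic energy, in the gas phase, at B97-D3/def2-mSVP. The energies at B97-D3/def2-mSVP are those of the data set of Grambow, Pattanaik and Green; the set checked that the motion of the imaginary mode fits the bonds that change and reports no path followed down from the saddle point; bond orders, charges and any energy named at B3LYP-D3(BJ)/def2-SVP are ours, on the data set's geometries. For the forward step the calculation gives a barrier of 67.4 kcal/mol in electronic energy at B97-D3/def2-mSVP in the gas phase (above the reactant as the data set optimised it). How do the two sides compare? The calculation gives a reaction energy of 19.3 kcal/mol in electronic energy at B97-D3/def2-mSVP in the gas phase (between the two sides as the data set optimised them). For the way back it gives a reverse barrier of 48.1 kcal/mol in electronic energy at B97-D3/def2-mSVP in the gas phase (above the product as the data set optimised it).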